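Which bonds have to be made and broken in `C[C:4](C)=[S+:1][O-:5].CC[C:9]#[CH:3]>>CC[C:9]1=[CH:3][O:5][S:1][C:4]1(C)C`? The step drawn here, read from left to right, is a 1,3-dipolar cycloaddition of a sulfine (a thiocarbonyl oxide) to an alkyne. Two bonds form: C4-C9 and O5-C3. No bond breaks outright as drawn. C4-S1, double in the sulfine, drops to a single bond, and C9-C3, triple in the alkyne, is drawn double in the product. On the left stands the sulfine: C4 carries two methyl groups and is double-bonded to S1, which holds a formal positive charge, and S1 is singly bonded to O5, which holds a formal negative charge. Its partner is a terminal alkyne, with an ethyl group on C9 and one hydrogen on C3. On the right stands one uncharged molecule, a ring of five atoms running C4, C9, C3, O5, S1. Electronic energies in the gas phase are used throughout; reaction energies are differences between the separate, relaxed molecules of the two sides; the geometries come from B3LYP-D3(BJ)/def2-SVP and stay the same at both levels. This step's reaction energy is -48.9 kcal/mol at B3LYP/def2-SVP and -56.9 kcal/mol at B3LYP-D3(BJ)/def2-SVP, a shift of -8.0 kcal/mol. Among the 679 steps counted for this class, the median shift is -8.7 kcal/mol and eight of ten fall between -10.6 kcal/mol and -6.5 kcal/mol; among those counted, this step lies inside that span. With a further step of this class in hand, its reaction energy at B3LYP/def2-SVP less 8.7 kcal/mol stands for the one at B3LYP-D3(BJ)/def2-SVP, allowing 2.2 kcal/mol, that span's farthest reach from its median; such a margin covers the move from one level to the other and says nothing of the error left at the second. For this step the rule yields -48.9 kcal/mol less 8.7 kcal/mol, that is -57.6 kcal/mol; at B3LYP-D3(BJ)/def2-SVP the calculation gives -56.9 kcal/mol, 0.7 kcal/mol away, inside the margin. Oxidised sulfur needs a larger basis than def2-SVP. On the same geometries the more reliable ωB97M-V/def2-TZVP gives this step a reaction energy of -45.5 kcal/mol.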